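`C=CC[N+:1](=[CH2:9])[O-:2].C1CC1[CH:6]=[CH2:8]>>C=CC[N:1]1[CH2:9][CH2:8][C@@H:6](C2CC2)[O:2]1`

`C=CC[N+:1](=[CH2:9])[O-:2].C=CC[CH:6]=[CH2:8]>>C=CC[N:1]1[CH2:9][CH2:8][C@H:6](CC=C)[O:2]1`

Taken from left to right as drawn, the one reaction is a 1,3-dipolar cycloaddition of a nitrone to an alkene and so is the other.

Both left-hand sides hold the same nitrone, in which N1 carries a positive formal charge and is bonded to a negatively charged O2, a doubly bonded methylene C9 and a three-carbon chain ending in a terminal alkene. Beside it stands a monosubstituted alkene, its double bond running between C6 and the terminal methylene C8. Each right-hand side holds one molecule, built around a saturated five-membered ring of N1, C9, C8, C6 and O2, and the formal charges on N1 and O2 are gone. In each reaction two bonds form, C9-C8 and O2-C6. C9-N1 drops to a single bond, and C8-C6 drops to a single bond.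

The one group that is changed stands on C6: a cyclopropyl ring in the cyclopropyl member, and in the allyl member an allyl group, a methylene carrying a terminal alkene. On the left-hand side C6 is an alkene carbon bearing this group; on the right-hand side it is a ring carbon bonded to O2 and C8, still bearing it. The group is thus attached directly to an atom whose bonds change, and its remaining atoms lie further off.

Two reaction energies within 1.0 kcal/mol of each other are too close to call; otherwise the more negative one is named as the lower; a reaction energy is, for both members, the difference between the separate, relaxed molecules of the two sides, left-hand side subtracted from right-hand side; the structures of reactants and products were optimised once, in the gas phase, and both media use them; only the medium changes; the reaction energies stay electronic and at B3LYP-D3(BJ)/def2-SVP.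

Taken in the gas phase, the reaction energy is -31.9 kcal/mol in the cyclopropyl member's case and -34.3 kcal/mol in the allyl member's: the allyl member is lower in reaction energy by 2.4 kcal/mol.

The cyclopropyl member has a reaction energy of -29.0 kcal/mol in a conductor-like polarizable continuum model of acetonitrile, the allyl member one of -31.5 kcal/mol: a difference of 2.5 kcal/mol, and the allyl member lies lower.

The allyl member's reaction energy less the cyclopropyl member's equals the energy of an exchange on paper, in which the allyl member's reaction runs forwards and the cyclopropyl member's backwards.

On going from the gas phase to the conductor-like model of acetonitrile the reaction energy of the cyclopropyl member shifts by +2.9 kcal/mol, the one of the allyl member by +2.8 kcal/mol; with its sign, the difference is -2.4 kcal/mol before and -2.5 kcal/mol after the change, 0.1 kcal/mol apart.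

The count for this class covers 286 pairs built from 353 reactions: the median shift of a reaction energy is 3.9 kcal/mol in size, the median change of a difference 0.7 kcal/mol; eight in ten differences change by 1.4 kcal/mol or less; of 195 pairs with a lower member in the gas phase, that member is still the lower in the conductor-like model of acetonitrile in 161, the other one in none, and the call is too close in 34; this pair is part of that count.

For a pair of the class that was not counted, the difference in the gas phase is kept as the estimate in the conductor-like model of acetonitrile, with 1.4 kcal/mol either way covering eight cases out of ten; the ranking is kept in 161 of 195 ranked pairs; one reaction energy alone shifts by 3.9 kcal/mol in the median, at least double the 0.7 kcal/mol of a difference; the accuracy of the continuum model is not what these counts test.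

Held against that rule, this pair's difference changes by 0.1 kcal/mol, within the rule's 1.4 kcal/mol; and the allyl member keeps the lower reaction energy from the gas phase to the conductor-like model of acetonitrile.

How often such an estimate holds was counted on some computed cases of the class; for further cases it may hold less often.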